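The structures as drawn are `[C@@H]1(O)[C@@H](CO)O[C@H]([C@@H]1O)n1[c:1]c(OC[CH:6]=[CH2:8])c(nc1=O)N>>[C@H]1([C@@H](CO)O[C@H]([C@@H]1O)n1c(=O)nc(N)c2[c:1]1[CH2:8][CH:6]CO2)O`. At C1, the ring carbon that carries the unpaired electron, two neighbours are bonded: the ring nitrogen bearing the sugar and the ring carbon bearing the allyloxy group. The alkene of that allyl group has two carbons: C6, the inner one, joined through a methylene group to the ether oxygen, and C8, the terminal methylene carbon. The amino group and the carbonyl group sit on other atoms of the same ring, bonded to neither C1 nor C8. The drawing shows an attack of an aryl radical on an allyl group that makes a six-membered ring. C8-C1 forms, and C8-C6 becomes a single bond. In the product the unpaired electron stands on C6, a member of the new ring.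

The drawing alone leaves the geometry open. How far apart are C8 and C1 at the saddle, and how much of the change in the alkene bond is visible there? The computation shows a C8-C1 length of 2.33 Å at the transition state, and C8-C1 measuring 1.51 Å at the path's end. The alkene bond appears as C8-C6 measuring 1.32 Å at the path's start, C8-C6 measuring 1.34 Å in the transition structure and C8-C6 measuring 1.48 Å at the product end of the path.

The remaining questions concern energy: how high is the barrier, and where does the step finish? Structures and energies rest on OrbMol v2, a neural network potential. Here numbers mean gas-phase electronic energy, measured from the reactant-side minimum. This closure has a barrier of 5.0 kcal/mol. The step comes out with a reaction energy of -36.5 kcal/mol from one end of the path to the other. The path began from one starting conformer. The potential aims to copy ωB97M-V with def2-TZVPD.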